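`N#Cc1ccc([C@@:7]23[CH:10]=[CH:4][C@@H:1]([CH:5]=[CH:6]2)[CH2:11][CH2:8]3)cc1`

Look at what sits on the atoms that matter. C7 is a bridgehead carbon, and it carries a benzene ring with a cyano group para to the point of attachment. Besides that ring, C7 is bonded to C10, C6 and C8. C1 is the opposite bridgehead; it carries a hydrogen and is bonded to C4, C5 and C11. Between the two bridgeheads we count three bridges. C10 and C4 make one, joined by a double bond. C6 and C5 make a second, again joined by a double bond. C8 and C11 make the third, two methylene carbons joined by a single bond, with C8 on C7 and C11 on C1. So the two bridgeheads differ: one is quaternary and bears the aryl ring, the other bears a hydrogen.

We write the step as drawn: `N#Cc1ccc([C@@:7]23[CH:10]=[CH:4][C@@H:1]([CH:5]=[CH:6]2)[CH2:11][CH2:8]3)cc1>>N#Cc1ccc(-[c:7]2[cH:10][cH:4][cH:1][cH:5][cH:6]2)cc1.[CH2:11]=[CH2:8]`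

As drawn, from left to right, this step is a retro-Diels-Alder loss of an alkene from a bicyclooctadiene to an arene.

What has to happen in the bonds? Two bonds break, C7-C8 and C1-C11. C11-C8 rises to a double bond, and the two-carbon bridge leaves as ethylene. The carbons C7, C10, C4, C1, C5 and C6 stay in their ring and end as an arene, with the cyanophenyl group still on C7. Around that ring, C7-C10, C7-C6, C4-C1 and C1-C5 gain double-bond character, while C10-C4 and C5-C6 go the other way.

What should we expect from these structures? The forecaster reasoned that C7-C8 and C1-C11 would break in a single pericyclic event. It expected one transition state on the path and one stage, with no intermediate. Which bond should go earlier? The forecaster argued that any radical or pi character developing at C7 would spread into the aryl ring and on to the cyano group. It concluded that C7-C8 would change earlier than C1-C11. For the height of the barrier the forecaster reasoned that two sigma bonds must stretch before the gain from the new arene ring arrives, and it expected the aryl group to lower the cost somewhat. It guessed a figure for the barrier. It judged that both breaking bonds would have to be stretched considerably at the transition state, and it concluded that the transition state would be central.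

That leaves us four things to ask of the calculation: how high the climb is, where the saddle point lies, how many stages the path has, and in what sequence the two bonds change.

The level is B3LYP-D3(BJ)/def2-SVP in the gas phase and the energies are given in electronic energy, unless something else is named; a barrier is counted from the minimum at the reactant end of the path. By bond order is meant the Wiberg bond order in the IAO basis.

We go up the path with our eyes on the two bonds to the departing bridge. On the way up, at 24% of the stretch of the path in which the bonds change the electronic energy at B3LYP-D3(BJ)/def2-SVP in the gas phase is 19.6 kcal/mol above the minimum at the reactant end of the path, with C7-C8 at 2.01 Å (bond order 0.66), C1-C11 at 1.80 Å (0.78).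

Where is the top of this climb, and how high is it? The transition state comes at 43% of the stretch of the path in which the bonds change. The climb comes out as a barrier in electronic energy above the minimum at the reactant end of the path at B3LYP-D3(BJ)/def2-SVP in the gas phase that comes to 25.5 kcal/mol. Beside it we write a barrier in electronic energy above the minimum at the reactant end of the path at ωB97M-V/def2-TZVP//B3LYP-D3(BJ)/def2-SVP in the gas phase that comes to 32.8 kcal/mol.

On the height of the climb, the blind forecast of 39.0 kcal/mol for the barrier in electronic energy above the minimum at the reactant end of the path at B3LYP-D3(BJ)/def2-SVP in the gas phase lies 13.5 kcal/mol over the calculated value. Concerning the place of the saddle point, the blind forecast that the transition state would be central holds: judged by how far the bond changes have come, the transition state is central.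

How many stages does the profile have? The forecast that the path would run in one stage holds: the path runs in one stage.

Do the two bonds change together or one after the other? C7-C8 is half changed at 41% of the stretch of the path in which the bonds change, and C1-C11 is half changed at 47% of that stretch. As for the sequence, the blind forecast that C7-C8 would change before C1-C11 along the path has the numbers leaning for it: they put C7-C8 ahead, though not by enough on every measure for a firm call.

Now we go past the top and look at the same two bonds on the other side. At 73% of the stretch of the path in which the bonds change the electronic energy at B3LYP-D3(BJ)/def2-SVP in the gas phase is 15.5 kcal/mol above the minimum at the reactant end of the path, with C7-C8 at 2.42 Å (bond order 0.14), C1-C11 at 2.32 Å (0.16). The point at 73% of that stretch is not the path's end: its energy stands 27.9 kcal/mol above the minimum at the product end of the path. The step as a whole comes with a -12.4 kcal/mol reaction energy in electronic energy between the minima at the two ends of the path at B3LYP-D3(BJ)/def2-SVP in the gas phase.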